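A: Start from the drawing, `C[C@]1(C#N)[NH:3][CH2:9]1`. It is a ring of three atoms: the nitrogen N3, the methylene carbon C9, and a quaternary carbon that bears a methyl group and a cyano group. N3 has one hydrogen of its own, and C9 is bonded directly to N3.

B: And the product?

A: `C[C@]1(C#N)[NH2+:3][CH-:9]1`. H9 leaves C9 and ends on N3. C9-H9 breaks and N3-H9 forms. N3 then has two hydrogens and a formal positive charge, and C9 has a formal negative charge. The reacting atoms N3, H9 and C9 make a ring of three at the transition state.

B: The cyano group sits on the neighbouring carbon, away from C9. What would one expect from that?

A: The forecaster reasoned that the cyano group could not delocalize the new negative charge on C9. It thought the product would therefore lie high in energy. The forecaster argued that donor and acceptor atoms bonded to each other would force an acute angle at the bridging hydrogen, and that such a shift should be costly. From the high product it expected a late transition state. The forecaster held that the bond to C9 would have to give way before the bond to N3 could form well. It also expected a single event with one transition state.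

B: Then follow H9 along the path. Conventions, please.

A: For the energies, unless something else is named, an energy here is an electronic energy at B3LYP-D3(BJ)/def2-SVP in the gas phase, and a barrier is counted from the minimum at the reactant end of the path. For the bonds, the bond orders are of Wiberg's kind, in the IAO basis.

B: Where does H9 stand near the start of the stretch?

A: Look at its distances to both neighbours: 8% into the stretch of the path in which the bonds change, the electronic energy at B3LYP-D3(BJ)/def2-SVP in the gas phase stands at 48.8 kcal/mol above the minimum at the reactant end of the path; N3-H9 is 1.60 Å long (bond order 0.08), C9-H9 is 1.12 Å long (0.85).

B: Next I would look for the top of the path. Where is it?

A: The calculation places it plainly: the transition state comes at 52% of the stretch of the path in which the bonds change. On the position, the blind forecast that the transition state would be late does not hold: judged by how far the bond changes have come, the transition state is central.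

B: How high is it?

A: The calculation gives a barrier of 69.5 kcal/mol in electronic energy above the minimum at the reactant end of the path at B3LYP-D3(BJ)/def2-SVP in the gas phase. On the same geometry it gives a barrier of 68.2 kcal/mol in electronic energy above the minimum at the reactant end of the path at ωB97M-V/def2-TZVP//B3LYP-D3(BJ)/def2-SVP in the gas phase. As for the height, the blind forecast of 66.0 kcal/mol for the barrier in electronic energy above the minimum at the reactant end of the path at B3LYP-D3(BJ)/def2-SVP in the gas phase came out 3.5 kcal/mol too low.

B: Now the two bonds themselves. Where does each cross its midpoint?

A: For the bond to carbon, C9-H9 reaches half of its change at 45% of the stretch of the path in which the bonds change. For the bond to nitrogen, N3-H9 reaches half of its change at 47% of that stretch. On the sequence, the blind forecast that C9-H9 would change before N3-H9 along the path stays open: the calculation does not settle it.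

B: Is there any break in the course of the bond changes?

A: On the course of the path, the forecast that the path would run in one stage holds: along the path the bonds change in one stage.

B: Then the product end. Where is H9 there, and what is the energy?

A: Look again at both distances from H9: 95% into the stretch of the path in which the bonds change, the electronic energy at B3LYP-D3(BJ)/def2-SVP in the gas phase stands at 64.4 kcal/mol above the minimum at the reactant end of the path; N3-H9 is 1.04 Å long (bond order 0.83), C9-H9 is 1.85 Å long (0.06).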